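`O=C1CC[N+:5](=[CH2:1])[N-:6]1.C1CC1[CH:8]=[CH2:7]>>O=C1CC[N:5]2[CH2:1][C@H:8](C3CC3)[CH2:7][N:6]12`

`O=C1CC[N+:5](=[CH2:1])[N-:6]1.CO[CH:8]=[CH2:7]>>CO[C@H:8]1[CH2:1][N:5]2CCC(=O)[N:6]2[CH2:7]1`

The two reactions shown share their class: either one, taken from left to right as drawn, is a 1,3-dipolar cycloaddition of an azomethine imine to an alkene.

The cyclopropyl member and the methoxy member start from the same azomethine imine, `[CH2:1]=[N+:5]1CCC(=O)[N-:6]1`, a five-membered ring that holds a carbonyl group, two methylene groups and two adjacent nitrogen atoms. In this molecule N5 carries the formal positive charge and a double bond to the methylene carbon C1, while N6 carries the formal negative charge and is bonded to the carbonyl carbon. The second molecule on the left-hand side is an alkene with a double bond between C7, a methylene end, and C8: `[CH2:7]=[CH:8]C1CC1` in the cyclopropyl member and `[CH2:7]=[CH:8]OC` in the methoxy member. The right-hand side is one molecule, `O=C1CC[N:5]2[CH2:1][C@H:8](C3CC3)[CH2:7][N:6]12` in the cyclopropyl member and `CO[C@H:8]1[CH2:1][N:5]2CCC(=O)[N:6]2[CH2:7]1` in the methoxy member, with two five-membered rings that share the nitrogen-nitrogen bond. C1-C8 forms and N6-C7 forms. C1-N5 drops to a single bond. C8-C7 drops to a single bond. The formal charges on N5 and N6 are gone. The changed group is the substituent on C8: a cyclopropyl group, bonded through a ring carbon, in the cyclopropyl member, and a methoxy group, bonded through its oxygen, in the methoxy member. On both sides of each reaction this group stands directly on C8, an atom whose bonds change.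

The four numbers rest on the structures optimised in the gas phase; the four reaction energies are electronic energies, computed at B3LYP-D3(BJ)/def2-SVP; which member has the lower, that is the more negative, reaction energy is said only for differences above 1.0 kcal/mol; either member's reaction energy is a difference between the separate, relaxed molecules of the two sides: right-hand side less left-hand side. The cyclopropyl member's reaction energy in the gas phase amounts to -41.8 kcal/mol, the methoxy member's to -39.0 kcal/mol; the cyclopropyl member's reaction energy is the lower of the two, by 2.8 kcal/mol. For the reaction energy in a conductor-like polarizable continuum model of toluene the calculation returns -38.5 kcal/mol for the cyclopropyl member and -35.3 kcal/mol for the methoxy member: the cyclopropyl member is lower in reaction energy by 3.2 kcal/mol. The methoxy member's reaction energy less the cyclopropyl member's equals the energy of an exchange on paper, in which the methoxy member's reaction runs forwards and the cyclopropyl member's backwards. As the medium changes, the cyclopropyl member's reaction energy shifts by +3.3 kcal/mol, the methoxy member's by +3.7 kcal/mol: the difference goes from +2.8 kcal/mol to +3.2 kcal/mol, a change of 0.4 kcal/mol. In this class, where 288 pairs of 303 reactions are counted, the median sizes are 2.9 kcal/mol for the shift of a reaction energy and 0.4 kcal/mol for the change of a difference; in eight pairs out of ten the change stays at 0.8 kcal/mol or less; for the 200 pairs that can be ranked in the gas phase, the ranking in the conductor-like model of toluene is the same in 184, reversed in none and too close to call in 16; this pair is one of the pairs counted for the class. On a further pair from this class, the difference in the conductor-like model of toluene can be put equal to the one in the gas phase, a rule that is off by 0.8 kcal/mol or less eight times out of ten; of the 200 ranked pairs the ranking survives in 184; a difference changes by 0.4 kcal/mol in the median, a reaction energy on its own shifts by 2.9 kcal/mol: at least twice as much; agreement between the two settings is counted; the accuracy of the continuum model is a separate matter. Held against that rule, this pair's difference changes by 0.4 kcal/mol, within the rule's 0.8 kcal/mol; the ranking is the same both times: the cyclopropyl member lies lower in the gas phase and in the conductor-like model of toluene.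

How often such an estimate holds was counted on some computed cases of the class; for further cases it may hold less often.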